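In `CO/[C:3]([CH:8]=[CH2:6])=[CH:9]/[C:2](C)=[C:7]=O>>CO[C:3]1=[CH:8][CH2:6][C:7](=O)[C:2](C)=[CH:9]1`, C3 carries a methoxy group and a vinyl group, made up of C8 and its methylene end C6, while C2 carries a methyl group and stands next to the ketene carbon C7, which holds the carbonyl oxygen. The step drawn here, read from left to right, is a six-electron ring closure of a dienylketene to a cyclohexa-2,4-dienone. The reactant is an open chain of six carbons, running from C6 through C8, C3, C9 and C2 to C7, with carbon-carbon double bonds between C6 and C8, between C3 and C9, and between C2 and C7. C9 bears one hydrogen and C8 bears one as well, whereas C3 and C2 bear none. The product is a six-membered carbon ring bearing a ketone and two ring double bonds. The one bond that forms is C7-C6, and no bond breaks. C7-C2 drops to a single bond, C9-C3 drops to a single bond and C8-C6 drops to a single bond, while C2-C9 rises to a double bond and C3-C8 rises to a double bond. C6 bears two hydrogens and C7 bears none, so the new bond links a methylene carbon to a carbonyl carbon. Reaction energies are differences between the reactant and the product, each at its lowest located minimum; the two levels differ in how the energy is computed, not in the structures: the geometries are those of B3LYP-D3(BJ)/def2-SVP; all energies are electronic energies in the gas phase. The reaction energy of this step is -30.8 kcal/mol at M06-2X/def2-TZVP, -32.6 kcal/mol at ωB97M-V/def2-TZVP, a shift of -1.8 kcal/mol. In this class, with 127 steps counted, the shift has its median at -2.3 kcal/mol; -3.1 kcal/mol to -1.8 kcal/mol holds eight of ten; this step, one of those counted, lies at the upper end of that span. For a further step in this class, the reaction energy at ωB97M-V/def2-TZVP is estimated as the one at M06-2X/def2-TZVP less 2.3 kcal/mol, allowing 0.8 kcal/mol, that span's farthest reach from its median; the margin is on the shift between the two levels alone, not on how accurate either level is. Applied to this step, the rule turns -30.8 kcal/mol into -33.1 kcal/mol (less 2.3 kcal/mol), against -32.6 kcal/mol at ωB97M-V/def2-TZVP; the two values lie 0.5 kcal/mol apart, inside the margin.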